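Which groups sit at the reacting atoms of `Br[CH2:2][C:8]([CH:9]=[N+:6]=[N-:3])=[O:1]>>[N:3]#[N:6].Br[CH2:2][CH:9]=[C:8]=[O:1]`? A diazo group sits on C9, next to the carbonyl carbon C8, and C8 carries the bromomethyl carbon C2 as well as O1. The step drawn here, read from left to right, is a Wolff rearrangement.

What does the diazo group look like as drawn? The reactant is a diazo ketone. C9 bears one hydrogen and N6; N6 carries the formal positive charge, and the end nitrogen N3 the formal negative charge.

Which bonds change? C9-N6 breaks, and N6-N3 rises to the triple bond of molecular nitrogen. C2-C8 breaks and C2-C9 forms: C2 passes from C8 to C9 with its bromine.

What is the other product? C8-C9 rises to a double bond. This product is a ketene, in which C8 is bound only to O1 and C9.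

The geometries are those optimised in the gas phase, and a solvent model enters by single-point energies on them; the barriers told here are electronic energies, all at B3LYP-D3(BJ)/def2-SVP; every barrier is taken from the reactant at its lowest located minimum. The barrier of this step is 45.0 kcal/mol in a conductor-like polarizable continuum model of acetonitrile, 45.6 kcal/mol in the SMD (solvation model based on density) continuum model of acetonitrile: the change of model shifts the barrier by +0.6 kcal/mol. Taking the 110 counted steps of the class together, the barrier shifts by a median of +0.6 kcal/mol, in eight of ten steps by +0.3 kcal/mol to +0.8 kcal/mol; this step, itself counted, lies within that span. For a further step that belongs to this class, its barrier in the conductor-like model of acetonitrile plus 0.6 kcal/mol stands for the one in the SMD model of acetonitrile, plus or minus 0.3 kcal/mol (so far does the span reach from its median); no error of a continuum model is in that margin, only the spread of the shift. For the step at hand, 45.0 kcal/mol plus 0.6 kcal/mol gives 45.6 kcal/mol, the very value computed in the SMD model of acetonitrile, to the tenth; had nothing been added, 0.6 kcal/mol would lie between the two. On the same geometries the more reliable ωB97M-V/def2-TZVP puts this step's gas-phase barrier 10.4 kcal/mol lower than B3LYP-D3(BJ)/def2-SVP does.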